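How does `C=C/C=C/OC(C)=O` add to `C=CC(=O)OC`, and how high is the barrier on each way it can go?

Let us begin with what the drawings tell us, before any calculation. In the diene `CC(=O)O/[CH:7]=[CH:5]/[CH:4]=[CH2:6]` the four carbons of the chain run C7, C5, C4, C6. The acetoxy group hangs on C7 through its oxygen, and C6 is a bare methylene end. In the acrylate `COC(=O)[CH:8]=[CH2:9]` the ester group sits on C8, and C9 is again a bare methylene end. So each end of the diene must meet one end of the acrylate double bond, and a ring of six atoms closes. Whichever ends meet, C4-C5 rises to a double bond, while C6-C4, C5-C7 and C8-C9 each drop to a single bond.

The fork lies in which ends meet. In the meta pairing, `CC(=O)O/[CH:7]=[CH:5]/[CH:4]=[CH2:6].COC(=O)[CH:8]=[CH2:9]>>COC(=O)[C@@H:8]1[CH2:6][CH:4]=[CH:5][C@H:7](OC(C)=O)[CH2:9]1`, the new bonds are C6-C8 and C7-C9, and C9 stands between the two carbons that carry groups. In the ortho pairing, `CC(=O)O/[CH:7]=[CH:5]/[CH:4]=[CH2:6].COC(=O)[CH:8]=[CH2:9]>>COC(=O)[C@H:8]1[C@H:7](OC(C)=O)[CH:5]=[CH:4][CH2:6][CH2:9]1`, the new bonds are C6-C9 and C7-C8, and the two carbons that carry groups end up bonded to each other. Each pairing then goes by two names, endo and exo, with the same bonds made under both. The endo meta path ends at `COC(=O)[C@@H]1CC=C[C@H](OC(C)=O)C1` and the exo meta path at `COC(=O)[C@H]1CC=C[C@H](OC(C)=O)C1`. The exo ortho path ends at `COC(=O)[C@@H]1CCC=C[C@H]1OC(C)=O` and the endo ortho path at `COC(=O)[C@@H]1CCC=C[C@@H]1OC(C)=O`. That makes four paths to follow.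

What should one expect from the structures alone? The forecaster reasoned that the oxygen lone pairs of the acetoxy group would feed electron density into the diene and put the largest coefficient of its filled frontier orbital on C6. It expected the ester group to put the largest coefficient of the empty orbital of the acrylate on C9. The forecaster argued that the best orbital match would pair C6 with C9 and C7 with C8, and that the ortho paths should lie below both meta paths. Within each pairing the forecaster thought that endo should lie below exo, with the carbonyl carbon of the ester group in contact with the developing pi system at C4 and C5. The barriers should then rise from endo ortho through exo ortho and endo meta to exo meta.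

What follows is electronic energy at ωB97M-V/def2-TZVP on geometries from B3LYP-D3(BJ)/def2-SVP in the gas phase wherever nothing else is named, with each barrier counted from the separated molecules. On the four barriers, the blind forecast that the barriers would rise in the order the endo ortho path, the exo ortho path, the endo meta path and the exo meta path holds as far as the calculation tells them apart: in rising order of the barrier in electronic energy above the separated molecules at ωB97M-V/def2-TZVP//B3LYP-D3(BJ)/def2-SVP in the gas phase: the endo ortho path, 13.4 kcal/mol, and the exo ortho path, 14.3 kcal/mol, about the same; the endo meta path, 15.8 kcal/mol; the exo meta path, 17.4 kcal/mol.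

Now look at those figures in pairs. Within the ortho pairing, the barrier in electronic energy above the separated molecules at ωB97M-V/def2-TZVP//B3LYP-D3(BJ)/def2-SVP in the gas phase of the exo ortho path and that of the endo ortho path lie 0.9 kcal/mol apart, which counts as about the same. The endo ortho path and the exo ortho path lie too close to name a winner. Across the two pairings, keeping to endo, the barrier in electronic energy above the separated molecules at ωB97M-V/def2-TZVP//B3LYP-D3(BJ)/def2-SVP in the gas phase of the endo meta path lies 2.4 kcal/mol above that of the endo ortho path. Setting the exo meta path beside the endo ortho path, the barrier in electronic energy above the separated molecules at ωB97M-V/def2-TZVP//B3LYP-D3(BJ)/def2-SVP in the gas phase of the endo ortho path lies 4.0 kcal/mol below that of the exo meta path.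

What do the transition states look like? For these we need one more convention: by bond order is meant the Wiberg bond order in the IAO basis, at B3LYP-D3(BJ)/def2-SVP. Take the paths one at a time, beginning with the endo meta path and its bonds C6-C8 and C7-C9. C7-C9 at the transition state of the endo meta path, 2.15 Å, is shorter than C6-C8, 2.33 Å. C6-C8 has made 30% of its change in bond order at the transition state of the endo meta path, and C7-C9 has made 39% of its change in bond order.

The exo ortho path makes C6-C9 and C7-C8. C7-C8 at the transition state of the exo ortho path, 2.49 Å, is longer than C6-C9, 2.08 Å. C6-C9 has made 45% of its change in bond order at the transition state of the exo ortho path, and C7-C8 has made 24% of its change in bond order. At the transition state of the exo ortho path, C7-C8 is less advanced than C6-C9.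

Back to C6-C8 and C7-C9 for the exo meta path. C6-C8 at the transition state of the exo meta path, 2.34 Å, is longer than C7-C9, 2.16 Å. C6-C8 has made 31% of its change in bond order at the transition state of the exo meta path, and C7-C9 has made 39% of its change in bond order.

The endo ortho path makes C6-C9 and C7-C8 again. C6-C9 at the transition state of the endo ortho path, 2.08 Å, is shorter than C7-C8, 2.49 Å. C6-C9 has made 45% of its change in bond order at the transition state of the endo ortho path, and C7-C8 has made 23% of its change in bond order. At the transition state of the endo ortho path, C7-C8 is less advanced than C6-C9.

Now step back from the single bonds. The transition state is early in all four paths.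

As for the products, in rising order of the reaction energy in electronic energy between the separate, relaxed molecules of the two sides at ωB97M-V/def2-TZVP//B3LYP-D3(BJ)/def2-SVP in the gas phase: the endo ortho path, -48.1 kcal/mol, and the endo meta path, -47.7 kcal/mol, and the exo meta path, -47.7 kcal/mol, and the exo ortho path, -47.5 kcal/mol, about the same.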